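Can you take me through this step atom by atom, from the molecule on the left to the one on the right?

Gladly; begin with the groups on and next to the reacting atoms in the drawing: `C[C:1](C)([C:3]#[CH:8])[O:6][S@@:7](=O)c1ccc([N+](=O)[O-])cc1>>C[C:1](C)=[C:3]=[CH:8][S@:7](=O)(c1ccc([N+](=O)[O-])cc1)=[O:6]`. The step drawn here, read from left to right, is a [2,3] rearrangement of a propargyl sulfinate to an allenyl sulfone. The molecule on the left is the sulfinate. Its C1 carries two methyl groups, the oxygen O6 and the alkyne carbon C3. C3 is joined by a triple bond to C8, the end of the alkyne, and C8 bears one hydrogen. O6 links C1 to the sulfur S7. S7 also bears a second oxygen, drawn double, and a benzene ring with a nitro group opposite the sulfur. The molecule on the right is the sulfone, and its chain C1, C3, C8 is an allene. Here C1 carries the two methyl groups and a double bond to C3, and C3 carries a second double bond to C8. C8 bears its hydrogen and S7. S7 has four neighbours on this side: C8, O6, the second oxygen and the ring carbon, with both oxygens drawn double. Now compare the two sides. The new bond on the product side is C8-S7, which forms. The bond that is gone is C1-O6, which breaks. C3-C1 rises to a double bond, and O6-S7 rises to a double bond. C8-C3 is drawn triple on the left and double on the right. C1, C3, C8, S7 and O6 are the five atoms of the ring at the transition state.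

By reaction energy is meant the difference between the reactant and the product, each at its lowest located minimum; all energies are electronic energies in the gas phase; the geometries come from B3LYP-D3(BJ)/def2-SVP and stay the same at both levels. From B3LYP-D3(BJ)/def2-SVP to B3LYP-D3(BJ)/def2-TZVP this step's reaction energy goes from -1.5 kcal/mol to -16.7 kcal/mol: a shift of -15.2 kcal/mol. In this class, with 78 steps counted, the median shift is -14.3 kcal/mol, with eight of ten between -15.3 kcal/mol and -13.1 kcal/mol; this step is among those counted and lies inside that span. On a further step of the class, the reaction energy at B3LYP-D3(BJ)/def2-TZVP is estimated as the one at B3LYP-D3(BJ)/def2-SVP less 14.3 kcal/mol, with a margin of 1.2 kcal/mol, as far as that span reaches from the median; the margin tells how well the one level can stand in for the other in this class, not how accurate either is. On this step: -1.5 kcal/mol less 14.3 kcal/mol gives -15.8 kcal/mol; the calculation at B3LYP-D3(BJ)/def2-TZVP has -16.7 kcal/mol, a gap of 0.9 kcal/mol, inside the margin.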